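Notes to self on this one step, `CO[CH2:1][O:4][N:2](C)N(C)C>>CO[CH2:1][N+:2](C)(N(C)C)[O-:4]`. What sits around the reacting atoms? C1 is a methylene carbon. In the reactant `CO[CH2:1][O:4][N:2](C)N(C)C` it is bonded to two oxygens: the oxygen of a methoxy group on one side and O4 on the other. O4 is bonded to N2. N2 carries a methyl group and a dimethylamino group, so there is a nitrogen-nitrogen bond right next to the reacting centre. In the product `CO[CH2:1][N+:2](C)([O-:4])N(C)C` the methoxymethyl group sits on N2, which is drawn with a formal positive charge and four bonds, and O4 is drawn with a formal negative charge and is bonded to N2 alone.

Bond bookkeeping is short. C1-O4 breaks. C1-N2 forms. The nitrogen-oxygen bond is drawn single on both sides. C1, N2 and O4 make a ring of three atoms at the saddle point.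

Now what one would guess from the drawing alone. The forecaster reasoned that C1 would bridge O4 and N2 at once, so that both partial bonds should be stretched. It reasoned that the lone pair of the methoxy oxygen could feed into C1 as the bond to O4 stretches, so that the migrating group would take on cationic character. To the forecaster this should lengthen both partial bonds and bring the barrier down compared with a plain alkyl shift. The forecaster judged that the charged product would sit above the neutral reactant, and it expected the new bond to nitrogen to be substantially developed at the saddle point. It expected the carbon-nitrogen distance to be the slightly longer of the two. It also expected the breaking bond to have given up more of its order than the forming bond had picked up.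

How long are the two bonds in the three-membered ring? The calculation gives C1-N2 at 1.99 Å and C1-O4 at 2.02 Å at the transition state. On the forming bond: the forecast of 2.05 Å for C1-N2 is 0.06 Å longer than the calculated value and counts as a hit. On the breaking bond: the forecast of 1.95 Å for C1-O4 is 0.07 Å shorter than the calculated value and counts as a hit.

How far has each bond come? A word on definitions: the bond orders are of Wiberg's kind, in the IAO basis and the charges are IAO charges, at B3LYP-D3(BJ)/def2-SVP on the data set's geometries. The calculation gives C1-N2 with a bond order of 0.35 at the transition state and C1-O4 with a bond order of 0.33. Turned into shares of each bond's change: C1-N2 stands at 40% of its change in bond order, and C1-O4 stands at 72% of its change in bond order. On the two changing bonds: the blind forecast that C1-O4 would be further along than C1-N2 at the transition state holds: C1-O4 is further along than C1-N2 at the transition state. On the average: the two forming and breaking bonds have made 56% of their change in bond order on average at the transition state, and the transition state is central.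

Where does the charge sit in this picture? The calculation puts a charge of 0.15 e on C1 at the transition state, a charge of 0.06 e on N2 and a charge of -0.64 e on O4.

Only now the energies. The convention for these notes: unless something else is named, an energy here is an electronic energy at B3LYP-D3/TZVP in the gas phase, and a barrier is counted from the reactant as the data set optimised it on its own. The saddle point and the energies, at B3LYP-D3/TZVP, come from the RGD1 data set, which assigned the saddle point to this reaction with a trained classifier and reports no path followed from it at a DFT level; ours, on the data set's geometries, are the bond orders and charges, at B3LYP-D3(BJ)/def2-SVP. For the forward direction the calculation gives a barrier in electronic energy at B3LYP-D3/TZVP in the gas phase (above the reactant as the data set optimised it on its own) that comes to 64.1 kcal/mol. On the barrier: the blind forecast of 37.0 kcal/mol for the barrier in electronic energy at B3LYP-D3/TZVP in the gas phase (above the reactant as the data set optimised it on its own) lies 27.1 kcal/mol under the calculated value. Setting the two sides next to each other, the calculation gives a 15.6 kcal/mol reaction energy in electronic energy at B3LYP-D3/TZVP in the gas phase (between the molecules of the two sides, each as the data set optimised it on its own). For the way back the calculation gives a reverse barrier in electronic energy at B3LYP-D3/TZVP in the gas phase (above the product as the data set optimised it on its own) that comes to 48.4 kcal/mol.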